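`Fc1cccc([C:6]#[N+:1][O-:3])c1.C/[CH:7]=[CH:8]/C=O`

Student: When the nitrile oxide adds to the enal, what actually happens to the bonds on the way to the ring, and how high is the climb?

Start with the bonds. C6-C8 forms and O3-C7 forms; these are the two new bonds. Nothing is broken outright. In the drawn structures the triple bond C6-N1 drops to a double bond, and the double bond C8-C7 drops to a single bond. The partners are `Fc1cccc([C:6]#[N+:1][O-:3])c1`, in which C6, N1 and O3 stand in a row with the fluorophenyl ring on C6, and `C/[CH:7]=[CH:8]/C=O`, in which C7 carries the methyl group and C8 carries the aldehyde group. Join C6 to C8 and O3 to C7 and you obtain `C[C@H:7]1[O:3][N:1]=[C:6](c2cccc(F)c2)[C@@H:8]1C=O`, a ring of five atoms as drawn, with the aryl group still on C6 and the aldehyde group still on C8.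

That leaves several things open. Where on the path does the transition state lie? How far apart are the atoms of the two new bonds at a point near the reactant end, and how far apart near the product end? How high is the barrier?

Two conventions come before any number. On the bookkeeping of bonds, the charges are IAO charges and the bond orders are of Wiberg's kind, in the IAO basis. On the energies, what follows is electronic energy at B3LYP-D3(BJ)/def2-SVP in the gas phase wherever nothing else is named, with each barrier counted from the complex of the two partners.

Now walk along the path from the reactant end and keep your eye on the two gaps that must close, the one between C6 and C8 and the one between O3 and C7. In the calculation, at 25% of the stretch of the path in which the bonds change the electronic energy at B3LYP-D3(BJ)/def2-SVP in the gas phase is 13.5 kcal/mol above the complex of the two partners, with C6-C8 at 2.40 Å (bond order 0.14), O3-C7 at 2.32 Å (0.15).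

Next, look for the top of the profile. The calculation finds that the transition state lies at 39% of the stretch of the path in which the bonds change, and judged by how far the bond changes have come, the transition state is early. Here the reacting atoms form a ring of five atoms, with the aldehyde's carbonyl group s-trans to the reacting double bond C8-C7. How do the two new bonds compare at that place? According to the computed bond orders, O3-C7 and C6-C8 are about equally far along at the transition state. As for the course of the whole change, along the path the bonds change in one stage.

The height of that top is your second question. The path's own profile yields a barrier of 15.4 kcal/mol in electronic energy above the complex of the two partners at B3LYP-D3(BJ)/def2-SVP in the gas phase. An energy evaluated on the same geometries gives a barrier of 17.5 kcal/mol in electronic energy above the complex of the two partners at ωB97M-V/def2-TZVP//B3LYP-D3(BJ)/def2-SVP in the gas phase.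

Finally, move on to the product end and look at the same two contacts again, now as bonds of the ring, and at where the energy stands relative to the starting complex. Computed for this end, at 96% of the stretch of the path in which the bonds change the electronic energy at B3LYP-D3(BJ)/def2-SVP in the gas phase is 19.3 kcal/mol below the complex of the two partners, with C6-C8 at 1.65 Å (bond order 0.90), O3-C7 at 1.60 Å (0.83).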